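In `C[C:8]([CH3:2])=[CH:9]/[CH:5]=[N:4]/c1ccoc1>>C[C:8](=[CH2:2])/[CH:9]=[CH:5]\[NH:4]c1ccoc1`, H2-N4 has to be made and H2-C2 has to be broken.

The step drawn here, read from left to right, is a [1,5] sigmatropic shift of hydrogen from a methyl group, cis to the imine carbon and facing the lone pair of nitrogen, to the nitrogen of a 1-azadiene, giving a dienamine.

What sits at the reacting atoms of the reactant? C2 is a methyl carbon bearing H2 and two further hydrogens, and it is bonded to C8. C8 bears a second methyl group and is double-bonded to C9. C9 and C5 each carry one hydrogen and are joined by a single bond. C5 is double-bonded to N4, and N4 bears a furan ring, attached through a ring carbon that has no bond to the ring oxygen.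

Which bonds of the chain change their drawn order? C2-C8 rises to a double bond. C8-C9 drops to a single bond. C9-C5 rises to a double bond. C5-N4 drops to a single bond.

What is new in the product? C2 is now a terminal methylene carbon, and N4 now bears the former H2 as well as the furan ring, as the nitrogen of a secondary amine.

Both barriers are electronic energies in the gas phase, counted from the reactant at its lowest located minimum, on geometries from B3LYP-D3(BJ)/def2-SVP. The barrier of this step: 27.4 kcal/mol at B3LYP-D3(BJ)/def2-SVP; 29.9 kcal/mol at ωB97M-V/def2-TZVP; the move, +2.5 kcal/mol. The 193 steps of its class computed alike show +4.1 kcal/mol in the median for that change, eight of ten between +3.4 kcal/mol and +4.7 kcal/mol: this step lies under the lower end of that span. For a next step computed alike expect the barrier at ωB97M-V/def2-TZVP within 0.7 kcal/mol of its barrier at B3LYP-D3(BJ)/def2-SVP plus the class's median: it held in eight of ten or more of these steps. Left as it stands, this step's 27.4 kcal/mol at B3LYP-D3(BJ)/def2-SVP lies 2.5 kcal/mol from its barrier at ωB97M-V/def2-TZVP; the median puts the sum at 31.5 kcal/mol, a distance of 1.6 kcal/mol: outside the allowance. This step is one of the 193 steps counted.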